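`[CoH:6]<-1(<-[C-:5]#[O+])(<-[CH2:2]=[CH:3]1[C@@H](O)C#CC#C[C@@H](CCO)O)(<-[P:1](c1ccccc1)(c1ccccc1)c1ccccc1)<-[C-]#[O+]`

The organic partner is a diyne with a carbinol carbon at each end, and one of those carbinol carbons carries a vinyl group, whose carbons C2 and C3 are bound side-on to cobalt, Co6. Here is the step: `[CoH:6]<-1(<-[C-:5]#[O+])(<-[CH2:2]=[CH:3]1[C@@H](O)C#CC#C[C@@H](CCO)O)(<-[P:1](c1ccccc1)(c1ccccc1)c1ccccc1)<-[C-]#[O+]>>[Co:6](<-[P:1](c1ccccc1)(c1ccccc1)c1ccccc1)([CH2:2][CH2:3][C@H](C#CC#C[C@H](O)CCO)O)(<-[C-]#[O+])<-[C-:5]#[O+]`. How do you read this drawing? Arrows in the drawing mark ligand atoms that lend electrons to the metal, and neighbouring carbons with arrows are held side-on as one unit. What sits on the metal? In the starting complex Co6 carries triphenylphosphine and two carbon monoxide ligands. Along with those ligands and the alkene you find one hydrogen, H6, bonded to Co6 as a hydride. What kind of step is this, then? The drawing shows an insertion of an alkene into a cobalt-hydrogen bond that gives the linear alkyl. In the drawn end form, C2 is bonded to Co6 by a single bond, and C3 carries the former H6 and keeps its carbinol chain. C3-H6 forms, and Co6-H6 and Co6-C3 pass into an agostic contact. A neural network potential named OrbMol v2 produced structures and energies; OrbMol v2 imitates ωB97M-V/def2-TZVPD, and a small network taught at this level on similar steps corrected geometries and energies alike. Now turn to a forecast of this step.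

The forecaster was given the drawing, the kind of step, the method and a note on the starting form, and no number. The forecaster read the metal as a saturated centre and reasoned that the alkene had to turn before the hydrogen could move, giving up part of the back-donation that favoured its resting orientation. It judged the transfer itself easy, for hydrogen's spherical orbital bonds in any direction and cobalt-hydrogen insertions tend to go quickly. It reasoned that the carbonyls drew density from the metal and loosened the hydride, while the phosphine strengthened back-donation to the alkene and raised the barrier a little. It expected the rings of the phosphine to crowd the turning alkene, and the carbinol chain to hinder delivery of hydrogen to the internal carbon C3. It judged the hydroxyl group and the diyne of little electronic weight, though it allowed that the hydroxyl-bearing carbon left C3 somewhat less electron-rich. It reasoned that the alkyl product, probably helped by an agostic contact, lay about level or mildly uphill. It therefore expected a modest barrier and a saddle point early to central, with the hydrogen bridging, the bond to cobalt stretched only a little and the new bond to C3 still long.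

What did the calculation find? The scale is gas-phase electronic energy, from the starting form. The step needs a climb of 9.6 kcal/mol to the saddle point. The barrier is that of a single initial conformer. The forecast of 12.0 kcal/mol for the barrier lay 2.4 kcal/mol too high. The end minus the start comes to 0.7 kcal/mol, and the two count as level. And the hydrogen on its way across? C3-H6 is 1.64 Å at the top and 1.16 Å at the finish. On C3-H6 at the saddle the forecaster gave 1.62 Å, which is 0.02 Å too short. Co6-H6 is 1.47 Å at the outset, 1.50 Å at the top and 1.76 Å at the finish. The forecast of 1.54 Å for Co6-H6 at the saddle point turned out 0.04 Å too long. At the top the angle Co6-H6-C3 comes to 84°. At the top Co6-C3 measures 2.09 Å; it is 2.04 Å at the outset and 2.22 Å at the finish. How does the alkene sit along the way? At the start the alkene lies across the line from Co6 to H6, and at the saddle point it is still partly turned. C3-C2 is 1.40 Å at the outset, 1.40 Å at the top and 1.50 Å at the finish. Co6-C2 is 2.05 Å at the top and 1.96 Å at the finish. Look also at the ligands. At the start P1 stands beside H6 on Co6, and at the end it still stands beside H6. Co6-C5 passes from 1.81 Å through 1.77 Å at the top to 1.76 Å. What holds the hydrogen once the alkyl has formed? At the end H6 and C3 are held by Co6 in an agostic contact that is not drawn. Take these last notes with you. The complex was treated as a singlet throughout. One arrangement of the ligands was computed. No other reactive group of the molecule was examined. The electronic energies include no zero-point energy, while a hydrogen moves in this step.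

The drawing fixed which carbon ends on cobalt, and the calculation did not choose it.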